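As someone who makes compounds like these, I start at the reactant end of the path, with two separate molecules on the left of the arrow and every bond as drawn: an alkyne, `CCC#CCC`, and a borane, `CBC`. With labels on the reacting atoms, the whole step is `CC[C:8]#[C:6]CC.C[BH:4]C>>CC/[C:8](=[CH:6]\CC)[B:4](C)C`. The step drawn here, read from left to right, is a hydroboration of an alkyne by a free monomeric borane, boron and hydrogen adding to one side over four centres.

Take the alkyne. C8 and C6 are the two carbons of the triple bond, and each carries an ethyl group, so the two ends differ only by their labels. In the borane, B4 carries two methyl groups and H4. Now read across the arrow. C8-B4 forms, C6-H4 forms and B4-H4 breaks, which makes two new bonds and one lost. The link between C8 and C6 is drawn triple on the left and double on the right. H4 is the atom that changes partner: it starts on B4 and ends on C6. B4 starts with three neighbours and ends with three, having traded H4 for C8. In the product, C8 holds B4 and an ethyl group, C6 holds the former H4 and an ethyl group, and B4 keeps both of its methyl groups.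

That is all the drawing tells me, and the rest has to come from the calculation. For the energies below, barriers are counted from the complex of the two partners; unless something else is named they are given in electronic energy, in the gas phase, at B3LYP-D3(BJ)/def2-SVP. In the same way, bond orders are Wiberg bond orders in the IAO basis.

Where on the way does the transition state stand? The transition state lies at 31% of the stretch of the path in which the bonds change. What do C8-B4, C6-H4 and B4-H4 look like at that spot? 31% into the stretch of the path in which the bonds change, the electronic energy at B3LYP-D3(BJ)/def2-SVP in the gas phase stands at 4.6 kcal/mol above the complex of the two partners; C8-B4 is 1.73 Å long (bond order 0.59), C6-H4 is 1.77 Å long (0.15), B4-H4 is 1.26 Å long (0.73). How high is the barrier? The climb comes out as a 4.6 kcal/mol barrier in electronic energy above the complex of the two partners at B3LYP-D3(BJ)/def2-SVP in the gas phase. Beside it stands a 5.3 kcal/mol barrier in electronic energy above the complex of the two partners at ωB97M-V/def2-TZVP//B3LYP-D3(BJ)/def2-SVP in the gas phase.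

How far have the bond changes come at the top? Judged by how far the bond changes have come at the transition state, 31% on average (under 40% early, over 60% late), the transition state is early; the per cent of the stretch says where it lies on the way, which is another measure. Which of the two new bonds has come further there? At the transition state, C8-B4 is further along than C6-H4. And how does the breaking bond, B4-H4, stand against C8-B4? At the transition state, B4-H4 is less advanced than C8-B4. The path runs in one stage.

What do C8-B4, C6-H4 and B4-H4 look like close to the far side of the stretch? 98% into the stretch of the path in which the bonds change, the electronic energy at B3LYP-D3(BJ)/def2-SVP in the gas phase stands at 26.4 kcal/mol below the complex of the two partners; C8-B4 is 1.57 Å long (bond order 0.96), C6-H4 is 1.11 Å long (0.91), B4-H4 is 2.21 Å long (0.03). At 98% of that stretch the path is not yet at its end: the energy there lies 14.8 kcal/mol above the minimum at the product end of the path. The calculation finds a reaction energy of -41.2 kcal/mol in electronic energy between the minima at the two ends of the path at B3LYP-D3(BJ)/def2-SVP in the gas phase.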